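In `CC(=O)[N-:2][N+:9](C)=[CH2:1].CO[C:8](C)=[CH2:3]>>CO[C@:8]1(C)[CH2:1][N:9](C)[N:2](C(C)=O)[CH2:3]1`, C1-C8 forms and N2-C3 forms, while C1-N9 drops to a single bond and C8-C3 drops to a single bond. As drawn, from left to right, this step is a 1,3-dipolar cycloaddition of an azomethine imine to an alkene. The azomethine imine `[CH2:1]=[N+:9](C)[N-:2]C(C)=O` offers three reacting atoms in a chain, C1, N9 and N2. C1 is a methylene end, joined by a double bond to N9. N9 carries a formal positive charge and a methyl group. N2, joined by a single bond to N9, carries a formal negative charge and an acetyl group. The alkene `[CH2:3]=[C:8](C)OC` is a neutral molecule with two different ends. C3 is a methylene end with two hydrogens, and C8 bears a methoxy group and a methyl group. The drawing pairs the methylene end of the azomethine imine with the substituted alkene carbon, and the acylated nitrogen with the methylene end of the alkene. New in the product `CO[C@:8]1(C)[CH2:1][N:9](C)[N:2](C(C)=O)[CH2:3]1` is a five-membered ring holding both nitrogens, and neither nitrogen carries a formal charge any longer. C8 is now a stereocentre with four bonds to carbon and oxygen and no hydrogen, while C1 and C3 are ring methylene groups.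

In this class two molecules meet at the saddle point; its barriers here are measured from the separated molecules, at B3LYP-D3(BJ)/def2-SVP, on that level's own geometries and harmonic frequencies, each gas ideal at 1 atm, 298.15 K. Three terms lead from the electronic barrier to the free energy of activation: zero-point energy, thermal enthalpy, and minus the temperature times the entropy, each as a change. This step's barrier goes from 15.1 kcal/mol in electronic energy to 29.2 kcal/mol in free energy: by +14.1 kcal/mol. Taken alone the entropy term amounts to +13.6 kcal/mol; joining two freely moving molecules into one unit at the saddle point trades translation and rotation for vibration. Four in five of 101 counted steps of the class show a correction from +13.8 kcal/mol to +15.4 kcal/mol, median +14.6 kcal/mol; this step's correction lies inside that range. On a further step of the class add 14.6 kcal/mol to the electronic barrier and keep a margin of 0.8 kcal/mol: that held in at least four of five counted steps. 15.1 kcal/mol plus 14.6 kcal/mol makes 29.7 kcal/mol; computed: 29.2 kcal/mol; the gap, 0.5 kcal/mol, lies inside the margin.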